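`C[N+:6](=[CH2:8])[CH-:5]/[CH:10]=[C:7](/[N+](=O)[O-])[CH3:9]`

The bond H9-C9 has to break and the bond H9-C8 has to form in the step `C[N+:6](=[CH2:8])[CH-:5]/[CH:10]=[C:7](/[N+](=O)[O-])[CH3:9]>>C[N:6]([CH3:8])/[CH:5]=[CH:10]\[C:7]([N+](=O)[O-])=[CH2:9]`. As drawn, from left to right, this step is a [1,6] shift of hydrogen from a methyl group, cis to the dipole on the far carbon of the vinyl group, to the methylene end of a vinyl azomethine ylide, giving an N-methyl-1-aminodiene.

Read from the left, the reactant has a nitrogen, N6, that carries a methyl group, a double bond to the methylene carbon C8 and a single bond to C5. N6 bears a formal positive charge and C5 a formal negative charge. C5 is joined to C10, C10 stands in a double bond to C7, and C7 bears the nitro group and the methyl carbon C9, which holds H9. The chain from C9 to C8 runs through C7, C10, C5 and N6.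

In the product, C8 has become a methyl carbon on N6 and holds the former H9, and C9 has become the methylene end of a double bond to C7. Neither N6 nor C5 bears a formal charge there, and the nitro group keeps its own charges as drawn. The drawing also demands a shift of the double bonds along the chain: N6-C8 drops to a single bond, C7-C10 drops to a single bond, C9-C7 rises to a double bond and C10-C5 rises to a double bond. C5 and C10 now form the double bond that carries N6, and C7 and C9 form the double bond that carries the nitro group.

The height of the climb and the place of the transition state on the path remain open in the drawing. For what comes next, energies are given in electronic energy at B3LYP-D3(BJ)/def2-SVP in the gas phase and a barrier is counted from the minimum at the reactant end of the path, unless something else is named. Likewise, by bond order is meant the Wiberg bond order in the IAO basis, by charge the IAO charge.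

Take H9 and its two carbons, C9 and C8: 2% into the stretch of the path in which the bonds change, the electronic energy at B3LYP-D3(BJ)/def2-SVP in the gas phase stands at 1.3 kcal/mol above the minimum at the reactant end of the path; H9-C8 is 1.98 Å long (bond order 0.08), H9-C9 is 1.13 Å long (0.86). Along the path the bonds change in one stage.

Where does the transition state lie? The transition state comes at 45% of the stretch of the path in which the bonds change. How high does it stand? The calculation gives a barrier of 5.1 kcal/mol at B3LYP-D3(BJ)/def2-SVP in the gas phase, in electronic energy, above the minimum at the reactant end of the path. Beside it stands a barrier of 7.0 kcal/mol at ωB97M-V/def2-TZVP//B3LYP-D3(BJ)/def2-SVP in the gas phase, in electronic energy, above the minimum at the reactant end of the path. How far have the bonds come at that point? Judged by how far the bond changes have come, the transition state is early. Look again at H9, C9 and C8: 45% into the stretch of the path in which the bonds change, the electronic energy at B3LYP-D3(BJ)/def2-SVP in the gas phase stands at 5.1 kcal/mol above the minimum at the reactant end of the path; H9-C8 is 1.46 Å long (bond order 0.39), H9-C9 is 1.30 Å long (0.54).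

The path goes on beyond the point at 45% of that stretch: the energy there is still 20.4 kcal/mol above the minimum at the product end of the path. The step has a reaction energy of -15.3 kcal/mol at B3LYP-D3(BJ)/def2-SVP in the gas phase, in electronic energy, between the minima at the two ends of the path.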